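In the reaction as drawn, `Fc1ccccc1[C:6]#[N+:7][S-:4].CO[C:2]#[C:5]C>>CO[c:2]1[c:6](-c2ccccc2F)[n:7][s:4][c:5]1C`, an ortho-fluorophenyl ring sits on C6 of the left-hand molecule, while a methoxy group sits on C2 and a methyl group on C5 of the right-hand one. As drawn, from left to right, this step is a 1,3-dipolar cycloaddition of a nitrile sulfide to an alkyne.

The nitrile sulfide is a chain of three atoms, C6, N7 and S4, with a triple bond between C6 and N7, a formal positive charge on N7 and a formal negative charge on S4. N7 stands between C6 and S4 and bears no substituent of its own, and S4 carries no other group. The carbon end of the chain holds the aryl ring directly, and the fluorine stands on the ring carbon next to the point of attachment. In the alkyne, C2 and C5 are joined by a triple bond. C2 bears the oxygen of the methoxy group, C5 bears the methyl carbon, and neither carries hydrogen, so the two ends of the alkyne are distinct.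

Two bonds form: C6-C2, which joins the aryl-bearing carbon to the methoxy-bearing carbon, and S4-C5, which joins the sulfur end to the methyl-bearing carbon. No bond breaks. C6-N7 and C2-C5, each drawn triple on the left, are ring bonds on the right and triple no longer. The product is a five-membered ring, an isothiazole, in which sulfur and nitrogen are bonded to each other, the formal charges are gone, and the three groups remain as substituents on ring carbons.

Gas phase, electronic energies, barriers from the separated molecules; the geometries come from B3LYP-D3(BJ)/def2-SVP. Between M06-2X/def2-TZVP and ωB97M-V/def2-TZVP this step's barrier moves by -2.6 kcal/mol: from 16.0 kcal/mol to 13.4 kcal/mol. In its class, 298 steps computed alike, the same change comes to -1.8 kcal/mol in the median and to between -2.5 kcal/mol and -1.2 kcal/mol in eight of ten: this step lies under the lower end of that span. Add the class's median to a barrier at M06-2X/def2-TZVP: in eight of ten or more of these steps the sum lay within 0.7 kcal/mol of the barrier at ωB97M-V/def2-TZVP; on a next step of the class allow for as much. Tried on this step: 14.2 kcal/mol expected, 13.4 kcal/mol found at ωB97M-V/def2-TZVP: off by 0.8 kcal/mol, outside the allowance.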